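The forecaster could see the two structures, the bonds that change, the level and the medium; every number of the calculation stayed hidden from it. The step as drawn is `FC(F)(F)/[N:4]=[CH:2]/[O:9][c:3]1ccccc1>>FC(F)(F)[N:4]([CH:2]=[O:9])[c:3]1ccccc1`. As drawn, from left to right, this step is a Chapman rearrangement. In the reactant, C2 carries one hydrogen, a double bond to N4 and a single bond to O9. O9 is joined to the phenyl ring through its ipso carbon C3, and N4 bears the trifluoromethyl group. In the product, N4 carries three groups: the trifluoromethyl group, the phenyl ring through C3, and the formyl group through C2. The bond C3-N4 forms and the bond C3-O9 breaks. Between them, O9-C2 rises to a double bond and C2-N4 drops to a single bond.

The forecaster pictured the lone pair of N4 attacking the ipso carbon within one molecule. C3 was thought to be bonded to both heteroatoms on the way across. The forecaster expected N4, C2, O9 and C3 to form a tight cyclic arrangement at the saddle point, and it judged this arrangement to be the main source of the activation. The trifluoromethyl group should withdraw electron density strongly from N4. The forecaster reasoned that N4 would therefore be a poor nucleophile that would form its new bond reluctantly. The forecaster thought the ring would lack any group able to stabilise the negative charge accumulating on it during the attack. The forecaster argued that the driving force should be favourable, since a carbon-oxygen double bond and an amide would replace a carbon-nitrogen double bond and an aryl ether. From these opposing considerations the forecaster concluded on one value for the barrier.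

For the geometry, the forecaster pictured C3 roughly midway between the two heteroatoms. The forecaster expected the forming bond C3-N4 to be somewhat longer than the breaking bond C3-O9 at the saddle point, since nitrogen should be the larger atom and the poorer nucleophile. The forecaster reasoned that bond formation and cleavage would be comparably advanced, and it concluded that the transition state would be central.

The calculation now takes over, beginning with the energies. For these, barriers are counted from the minimum at the reactant end of the path; unless something else is named they are given in electronic energy, in the gas phase, at B3LYP-D3(BJ)/def2-SVP. Along the reaction coordinate, the path has a single stage. The overall step carries a reaction energy in electronic energy between the minima at the two ends of the path at B3LYP-D3(BJ)/def2-SVP in the gas phase that comes to -13.4 kcal/mol. The climb to the saddle point comes out as a barrier in electronic energy above the minimum at the reactant end of the path at B3LYP-D3(BJ)/def2-SVP in the gas phase that comes to 48.6 kcal/mol. The blind forecast of 39.0 kcal/mol for the barrier in electronic energy above the minimum at the reactant end of the path at B3LYP-D3(BJ)/def2-SVP in the gas phase lies 9.6 kcal/mol under the calculated value.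

The geometry of the migration comes next. The two ends of the path frame the migrating carbon with a C3-O9 distance of 1.40 Å at the reactant end of the path and a C3-N4 distance of 1.44 Å at the product end of the path. The optimised saddle point has a C3-N4 distance of 1.94 Å at the transition state. The forecast of 2.05 Å for C3-N4 is 0.11 Å longer than the calculated value and counts as a hit. On the oxygen side, the same structure has a C3-O9 distance of 1.88 Å. The forecast of 1.95 Å for C3-O9 is 0.07 Å longer than the calculated value and counts as a hit.

The electronic structure of the saddle point completes the account, and the charges are IAO charges and the bond orders are of Wiberg's kind, in the IAO basis. The two bonds at the migrating carbon show a bond order of 0.44 for C3-N4 at the transition state and a bond order of 0.45 for C3-O9. Around the formyl carbon, the same structure shows a bond order of 1.44 for O9-C2 and a bond order of 1.47 for C2-N4. The ipso atom appears as C3 with a charge of 0.19 e at the reactant end of the path and C3 with a charge of 0.23 e at the transition state. The oxygen appears as O9 with a charge of -0.28 e at the reactant end of the path and O9 with a charge of -0.38 e at the transition state. The nitrogen appears as N4 with a charge of -0.37 e at the reactant end of the path and N4 with a charge of -0.33 e at the transition state.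

The last question is where the saddle point stands on the way across. Across the migration, C3-N4 has covered 45% of the way to its product bond order, and C3-O9 has covered 53% of the way to its product bond order. On average the two forming and breaking bonds stand at 49% of their change in bond order, with a synchronicity of 0.92 at the transition state. The blind forecast that the transition state would be central holds: the saddle point is central.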